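Start with what is drawn, and ask what it really says: `COC(=O)[C:3](S(C)(=O)=O)=[N+:9]=[N-:8].Cl[C:5]#[CH:2]>>COC(=O)[C@:3]1(S(C)(=O)=O)[N:9]=[N:8][CH:2]=[C:5]1Cl`. C3 bears an ester group, a methylsulfonyl group and the diazo unit of N9 and N8. C5 bears chlorine, and C2 bears hydrogen. The step drawn here, read from left to right, is a 1,3-dipolar cycloaddition of a diazo compound to an alkyne. What has to change? Two bonds form, C3-C5 and N8-C2, while C3-N9 drops to a single bond and C2-C5 drops from a triple to a double bond. The product holds a five-membered ring.

What could be foreseen from these structures alone? The forecaster reasoned that the ester and methylsulfonyl groups would pull electron density out of C3. It thought the diazo compound would be a poor nucleophilic partner and would mainly accept electron density from the alkyne. The forecaster judged the orbital match to be only moderate. The forecaster expected an added cost from chlorine on C5 arriving next to the two groups on C3. The forecaster concluded that the barrier should stand above that of a simple diazoalkane with an electron-rich alkyne. The forecaster reasoned that two new sigma bonds and a ring with two double bonds should make the step run downhill. It expected some penalty from the quaternary carbon C3 and from lost conjugation of the ester and sulfonyl groups.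

Before any number is trusted, what exactly is being counted? Here the level is ωB97M-V/def2-TZVP//B3LYP-D3(BJ)/def2-SVP in the gas phase, energies are told in electronic energy and a barrier is measured from the separated molecules, save where something else is named. The calculation finds a 23.0 kcal/mol barrier in electronic energy above the separated molecules at ωB97M-V/def2-TZVP//B3LYP-D3(BJ)/def2-SVP in the gas phase. The blind forecast of 21.0 kcal/mol for the barrier in electronic energy above the separated molecules at ωB97M-V/def2-TZVP//B3LYP-D3(BJ)/def2-SVP in the gas phase turned out 2.0 kcal/mol too low, which counts as a hit.

What other zero is on offer? The reactant end of the path is a minimum of its own, the complex of the two partners. That starting point carries a 28.2 kcal/mol barrier in electronic energy above the complex of the two partners at ωB97M-V/def2-TZVP//B3LYP-D3(BJ)/def2-SVP in the gas phase. How far apart do the two zeros lie on the level that made the geometries? Counted from the complex of the two partners the barrier in electronic energy at B3LYP-D3(BJ)/def2-SVP in the gas phase is 8.0 kcal/mol higher than counted from the separated molecules. One caution: in a basis of this size each partner borrows the other's basis functions once the two are close, which lowers the complex and the transition state by a few kcal/mol against the separated molecules (basis-set superposition).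

A sceptic asks next what the method alone contributes while the structures stay fixed. One set of structures, the saddle point and the minima on both sides as optimised at B3LYP-D3(BJ)/def2-SVP, gives a barrier in electronic energy above the separated molecules in the gas phase of 16.3 kcal/mol at B3LYP-D3(BJ)/def2-SVP, 24.6 kcal/mol at B3LYP/6-31G(d), 21.7 kcal/mol at ωB97X-D/def2-SVP, 26.2 kcal/mol at ωB97X-D/def2-TZVP and 23.0 kcal/mol at ωB97M-V/def2-TZVP. For the first comparison, in electronic energy in the gas phase, the change from B3LYP-D3(BJ)/def2-SVP to B3LYP/6-31G(d)//B3LYP-D3(BJ)/def2-SVP raises the barrier, counted from the separated molecules, by 8.3 kcal/mol. The second one runs alike: in electronic energy in the gas phase, the change from B3LYP-D3(BJ)/def2-SVP to ωB97X-D/def2-SVP//B3LYP-D3(BJ)/def2-SVP raises the barrier, counted from the separated molecules, by 5.4 kcal/mol. As for the third, in electronic energy in the gas phase, the change from B3LYP-D3(BJ)/def2-SVP to ωB97X-D/def2-TZVP//B3LYP-D3(BJ)/def2-SVP raises the barrier, counted from the separated molecules, by 9.9 kcal/mol.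

Where does the step lead, and what has to be specified to say so?

The step has a reaction energy that comes to -41.4 kcal/mol in electronic energy between the minima at the two ends of the path at ωB97M-V/def2-TZVP//B3LYP-D3(BJ)/def2-SVP in the gas phase. It also has a reaction energy that comes to -41.8 kcal/mol in electronic energy between the minima at the two ends of the path at B3LYP-D3(BJ)/def2-SVP in the gas phase. It further has a reaction energy that comes to -50.0 kcal/mol in electronic energy between the separate, relaxed molecules of the two sides at ωB97M-V/def2-TZVP//B3LYP-D3(BJ)/def2-SVP in the gas phase. The blind forecast of -46.0 kcal/mol for the reaction energy in electronic energy between the separate, relaxed molecules of the two sides at ωB97M-V/def2-TZVP//B3LYP-D3(BJ)/def2-SVP in the gas phase turned out 4.0 kcal/mol too high.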